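`CC(C)C/[CH:2]=[CH:7]/[CH2:3][SiH:1](C)C>>CC(C)C[C@H:2]([CH:7]=[CH2:3])[SiH:1](C)C`

`CCC(=O)/[CH:2]=[CH:7]/[CH2:3][SiH:1](C)C>>CCC(=O)[C@@H:2]([CH:7]=[CH2:3])[SiH:1](C)C`

The pair shown is made of two reactions of a single class: from left to right as drawn, a 1,3-silyl shift of an allylsilane each time.

The isobutyl member and the propanoyl member share one reacting frame: a silicon atom, Si1, carrying two methyl groups and a hydrogen, and a chain of three carbons, C3, C7 and C2. On the left-hand side of each reaction stands an allylsilane. Si1 is bonded to the methylene carbon C3, C3 is joined to C7 by a single bond, and C7 is joined to C2 by a double bond. On the right-hand side stands an isomer with silicon at the other end of the chain: Si1 is bonded to C2, and C3 is the terminal methylene of a vinyl group. Si1-C2 is the new bond, and Si1-C3 is lost. C3-C7 rises to a double bond, and C7-C2 drops to a single bond.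

The one group that is changed stands on C2: an isobutyl group in the isobutyl member, a propanoyl group in the propanoyl member. The isobutyl group is attached through a methylene carbon, the propanoyl group through its carbonyl carbon. On both sides this group sits directly on C2, an atom whose bonds change: on the left-hand side C2 is a carbon of the double bond, and on the right-hand side it is the carbon that holds Si1.

Lower means more negative or less positive, and a lower member is named only where the two differ by more than 1.0 kcal/mol; reactants and products keep the structures optimised at B3LYP-D3(BJ)/def2-SVP, at whichever level their energy is computed; right-hand side less left-hand side, taken between the reactant and the product, each at its lowest located minimum: that is either member's reaction energy; the four reaction energies are electronic energies, computed for the gas phase.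

Taken at B3LYP-D3(BJ)/def2-SVP, the reaction energy is 3.2 kcal/mol in the isobutyl member's case and 2.6 kcal/mol in the propanoyl member's: too close to call, the difference being 0.6 kcal/mol.

At ωB97M-V/def2-TZVP, 2.6 kcal/mol is computed as the reaction energy of the isobutyl member, 1.4 kcal/mol as that of the propanoyl member; the difference comes to 1.2 kcal/mol, and the lower value belongs to the propanoyl member.

The difference, the propanoyl member's reaction energy less the isobutyl member's, is itself a reaction energy: that of a formal exchange, the propanoyl member's reaction run forwards and the isobutyl member's run backwards.

Between B3LYP-D3(BJ)/def2-SVP and ωB97M-V/def2-TZVP the shifts in reaction energy are -0.6 kcal/mol for the isobutyl member, -1.2 kcal/mol for the propanoyl member: the difference goes from -0.6 kcal/mol to -1.2 kcal/mol, a change of 0.6 kcal/mol.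

In this class, where 245 pairs of 186 reactions are counted, the median shift of a reaction energy is 0.8 kcal/mol in size, the median change of a difference 0.6 kcal/mol; eight in ten differences change by 1.6 kcal/mol or less; ranking is possible at B3LYP-D3(BJ)/def2-SVP for 137 pairs: at ωB97M-V/def2-TZVP the ranking comes out the same in 94, opposite in none, too close to call in 43; this pair was itself counted.

Looking ahead to the next pair of this class, estimate the difference at ωB97M-V/def2-TZVP by the one at B3LYP-D3(BJ)/def2-SVP; eight times out of ten the two lie within 1.6 kcal/mol; of the 137 ranked pairs the ranking survives in 94; single reaction energies are shifted more, but less than twice as much: 0.8 kcal/mol against 0.6 kcal/mol in the median; what is measured is the change of level, not the error of either level.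

This pair's own difference changes by 0.6 kcal/mol between the two settings, within the rule's 1.6 kcal/mol; at B3LYP-D3(BJ)/def2-SVP no lower member can be named, while at ωB97M-V/def2-TZVP the propanoyl member lies lower.

How often such an estimate holds was counted on some computed cases of the class; for further cases it may hold less often.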